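`COc1cccc(/[CH:8]=[CH:9]/[CH2:5][S@:3](C)=[O:4])c1`

Begin with the ring of five reacting atoms at the transition state, O4, S3, C5, C9 and C8, and read it from the reaction as drawn: `COc1cccc(/[CH:8]=[CH:9]/[CH2:5][S@:3](C)=[O:4])c1>>COc1cccc([C@@H:8]([CH:9]=[CH2:5])[O:4][S:3]C)c1`. What do you see on the left? C5 is a methylene carbon joined to S3, and S3 carries a methyl group and O4. C8 carries the aromatic ring with its methoxy group and is double-bonded to C9. Now look at the right: O4 stands on C8, and C5 is the end of a vinyl group. Which bonds change? C8-O4 forms and C5-S3 breaks. C9-C5 rises to a double bond, while C8-C9 and S3-O4 each drop to a single bond.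

As drawn, from left to right, this step is a [2,3]-sigmatropic rearrangement of an allylic sulfoxide or selenoxide (the Mislow-Evans type).

The saddle point and the minima on both sides were optimised at B3LYP-D3(BJ)/def2-SVP, in the gas phase. Every other level you meet here is a single point on those geometries. So ask yourself three things. How high is the barrier at the geometry's own level? What do the other levels give? How far does each of them lie from that first number?

What follows is electronic energy at B3LYP-D3(BJ)/def2-SVP in the gas phase, with each barrier counted from the reactant at its lowest located minimum, wherever nothing else is named.

Start at home. The calculation assigns this saddle point a 13.7 kcal/mol barrier in electronic energy above the reactant at its lowest located minimum at B3LYP-D3(BJ)/def2-SVP in the gas phase. What about the other basis set? There you find a 15.8 kcal/mol barrier in electronic energy above the reactant at its lowest located minimum at B3LYP-D3(BJ)/6-31G(d)//B3LYP-D3(BJ)/def2-SVP in the gas phase. Now turn to the other two levels. The first of them comes out with a 21.9 kcal/mol barrier in electronic energy above the reactant at its lowest located minimum at M06-2X/6-311+G(d,p)//B3LYP-D3(BJ)/def2-SVP in the gas phase. The remaining one yields a 27.1 kcal/mol barrier in electronic energy above the reactant at its lowest located minimum at M06-2X/def2-TZVP//B3LYP-D3(BJ)/def2-SVP in the gas phase.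

And the product, how does it stand against the reactant? Take the levels in the same order. The geometry's own level yields a reaction energy of -7.1 kcal/mol in electronic energy between the reactant and the product, each at its lowest located minimum at B3LYP-D3(BJ)/def2-SVP in the gas phase. Next you have a reaction energy of -4.2 kcal/mol in electronic energy between the reactant and the product, each at its lowest located minimum at B3LYP-D3(BJ)/6-31G(d)//B3LYP-D3(BJ)/def2-SVP in the gas phase. The third entry is a reaction energy of -8.2 kcal/mol in electronic energy between the reactant and the product, each at its lowest located minimum at M06-2X/6-311+G(d,p)//B3LYP-D3(BJ)/def2-SVP in the gas phase. The fourth is a reaction energy of 1.0 kcal/mol in electronic energy between the reactant and the product, each at its lowest located minimum at M06-2X/def2-TZVP//B3LYP-D3(BJ)/def2-SVP in the gas phase.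

Now return to the barrier and measure each level against the geometry's own. What is the first shift? Going from B3LYP-D3(BJ)/def2-SVP to B3LYP-D3(BJ)/6-31G(d)//B3LYP-D3(BJ)/def2-SVP, in electronic energy in the gas phase, raises the barrier, counted from the reactant at its lowest located minimum, by 2.1 kcal/mol. And the second? Going from B3LYP-D3(BJ)/def2-SVP to M06-2X/6-311+G(d,p)//B3LYP-D3(BJ)/def2-SVP, in electronic energy in the gas phase, raises the barrier, counted from the reactant at its lowest located minimum, by 8.2 kcal/mol. And the third? Going from B3LYP-D3(BJ)/def2-SVP to M06-2X/def2-TZVP//B3LYP-D3(BJ)/def2-SVP, in electronic energy in the gas phase, raises the barrier, counted from the reactant at its lowest located minimum, by 13.4 kcal/mol.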